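I look at the reacting atoms in `C[C:8]1=[CH:5]C[CH:4]=[CH:3]1.FC[CH:7]=[O:9]>>C[C:8]1=[CH:3][C@@H:4]2C[C@H:5]1[C@H:7](CF)[O:9]2`. C8 carries a methyl group, and it stands right beside C5. C7 carries a fluoromethyl group and is doubly bound to O9. C4 and C5 are the two ends of the diene in the five-membered ring. As drawn, from left to right, this step is a hetero-Diels-Alder reaction of a diene with a heterodienophile.

Two bonds form: C5-C7 and C4-O9. C8-C3 rises to a double bond. C5-C8 and C3-C4 each drop to a single bond. C7-O9 drops to a single bond as well. The reacting atoms form a ring of six atoms, and the path is endo.

Now I ask how high the climb is. The forecaster reasoned that the methyl group would enrich the diene. The forecaster reasoned that the fluoromethyl group would make the aldehyde a somewhat better partner. It thought the strong carbon-oxygen pi bond would still leave the carbonyl group sluggish, so the barrier should be noticeably higher than for an activated all-carbon case. The forecaster judged that trading the two pi bonds for two sigma bonds should be downhill. It expected less gain than in the all-carbon case, and it thought the bridged bicycle would cost something. A moderately exothermic step was expected.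

I fix my terms here: energies are given in electronic energy at ωB97M-V/def2-TZVP//B3LYP-D3(BJ)/def2-SVP in the gas phase and a barrier is counted from the separated molecules, unless something else is named. The climb comes out as a barrier of 14.6 kcal/mol in electronic energy above the separated molecules at ωB97M-V/def2-TZVP//B3LYP-D3(BJ)/def2-SVP in the gas phase. The blind forecast of 25.0 kcal/mol for the barrier in electronic energy above the separated molecules at ωB97M-V/def2-TZVP//B3LYP-D3(BJ)/def2-SVP in the gas phase turned out 10.4 kcal/mol too high.

I go on from the bare electronic energy, one kind at a time. Zero-point energy is my next stop, with a barrier of 17.5 kcal/mol in electronic energy with zero-point energy above the separated molecules at ωB97M-V/def2-TZVP//B3LYP-D3(BJ)/def2-SVP in the gas phase. Enthalpy comes next, with a barrier of 16.3 kcal/mol in enthalpy above the separated molecules at ωB97M-V/def2-TZVP//B3LYP-D3(BJ)/def2-SVP in the gas phase.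

The free energy of activation is the free-energy difference between the transition state and the starting molecules at a chosen temperature and standard state. The harmonic treatment yields a barrier of 31.2 kcal/mol in free energy (harmonic, 1 atm) above the separated molecules at ωB97M-V/def2-TZVP//B3LYP-D3(BJ)/def2-SVP in the gas phase. Treating the low modes after Grimme yields a barrier of 31.1 kcal/mol in free energy (low modes after Grimme, 1 atm) above the separated molecules at ωB97M-V/def2-TZVP//B3LYP-D3(BJ)/def2-SVP in the gas phase. I change the standard state now. The harmonic treatment there yields a barrier of 29.3 kcal/mol in free energy (harmonic, 1 M) above the separated molecules at ωB97M-V/def2-TZVP//B3LYP-D3(BJ)/def2-SVP in the gas phase. The Grimme treatment there yields a barrier of 29.2 kcal/mol in free energy (low modes after Grimme, 1 M) above the separated molecules at ωB97M-V/def2-TZVP//B3LYP-D3(BJ)/def2-SVP in the gas phase.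

Where does the step lead? The path ends with a reaction energy of -10.6 kcal/mol in electronic energy between the minima at the two ends of the path at ωB97M-V/def2-TZVP//B3LYP-D3(BJ)/def2-SVP in the gas phase. The geometry method has a reaction energy of -6.7 kcal/mol in electronic energy between the minima at the two ends of the path at B3LYP-D3(BJ)/def2-SVP in the gas phase. The two sides show a reaction energy of -16.3 kcal/mol in electronic energy between the separate, relaxed molecules of the two sides at ωB97M-V/def2-TZVP//B3LYP-D3(BJ)/def2-SVP in the gas phase. The blind forecast of -15.0 kcal/mol for the reaction energy in electronic energy between the separate, relaxed molecules of the two sides at ωB97M-V/def2-TZVP//B3LYP-D3(BJ)/def2-SVP in the gas phase turned out 1.3 kcal/mol too high, which counts as a hit.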